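`CC[C:1]1=[CH:8][S:9][C@H:2]1C>>CC/[C:1]([CH:8]=[S:9])=[CH:2]\C`

`COc1ccc([C:1]2=[CH:8][S:9][C@@H:2]2C)cc1>>COc1ccc(/[C:1]([CH:8]=[S:9])=[CH:2]\C)cc1`

Taken from left to right as drawn, each of the two reactions is a four-electron ring opening of a 2H-thiete.

One group separates the two structures: the ethyl member carries an ethyl group on C1, and the 4-methoxyphenyl member carries a 4-methoxyphenyl group there. On the left-hand side of each reaction stands a four-membered ring of three carbons and one sulfur. Its atoms run C1, C8, S9, C2 and back to C1, with a double bond between C1 and C8 and a methyl group on C2. On the right-hand side of each stands an open chain: C1 is the branch point, with C8 and C2 both attached to it, and S9 is a terminal atom, bonded to C8 alone. The bond changes read the same in both members. S9-C2 breaks, and with it the ring is gone. S9-C8 rises to a double bond. C1-C2 rises to a double bond. C8-C1 drops to a single bond. The varied group sits on C1 on both sides, so it stands directly on an atom whose bonds change, and next to C2, one end of the broken bond.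

One definition serves both members: right-hand side less left-hand side, taken between the reactant and the product, each at its lowest located minimum; the reaction energies compared are electronic ones, for the gas phase; lower means further towards the negative; at 1.0 kcal/mol or less apart, two reaction energies are too close to call; the same structures, those optimised at B3LYP-D3(BJ)/def2-SVP, are used at both levels.

The ethyl member has a reaction energy of -9.1 kcal/mol at B3LYP/def2-SVP, the 4-methoxyphenyl member one of -3.6 kcal/mol, so that the ethyl member lies 5.5 kcal/mol lower.

The reaction energies at B3LYP-D3(BJ)/def2-SVP are -9.4 kcal/mol (the ethyl member) and -4.3 kcal/mol (the 4-methoxyphenyl member), so that the ethyl member lies 5.1 kcal/mol lower.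

On paper, the 4-methoxyphenyl member's reaction forwards and the ethyl member's backwards add up to an exchange, whose energy is the 4-methoxyphenyl member's reaction energy less the ethyl member's.

The shifts from B3LYP/def2-SVP to B3LYP-D3(BJ)/def2-SVP are -0.3 kcal/mol (the ethyl member) and -0.7 kcal/mol (the 4-methoxyphenyl member); with its sign, the difference is +5.5 kcal/mol before and +5.1 kcal/mol after the change, 0.4 kcal/mol apart.

For this class the count runs over 120 pairs, which draw on 97 reactions: a reaction energy shifts by 0.8 kcal/mol in the median, a difference by 0.4 kcal/mol (sizes only); eight in ten differences change by 0.7 kcal/mol at most; for the 81 pairs that can be ranked at B3LYP/def2-SVP, the ranking at B3LYP-D3(BJ)/def2-SVP is the same in 79, reversed in none and too close to call in 2; the pairs counted for the class include this pair.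

If a further pair from the class is to be judged, take the difference at B3LYP-D3(BJ)/def2-SVP to be its value at B3LYP/def2-SVP: within 0.7 kcal/mol of that value eight times out of ten; in 79 of the 81 ranked pairs the lower member stays the same; one reaction energy alone shifts by 0.8 kcal/mol in the median, at least double the 0.4 kcal/mol of a difference; what is measured is the change of level, not the error of either level.

Held against that rule, this pair's difference changes by 0.4 kcal/mol, within the rule's 0.7 kcal/mol; at B3LYP/def2-SVP as at B3LYP-D3(BJ)/def2-SVP, the lower reaction energy belongs to the ethyl member.

How often such an estimate holds was counted on some computed cases of the class; for further cases it may hold less often.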